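In `Fc1cc(F)cc([C:7]#[CH:6])c1.C1CO[BH:1]O1>>Fc1cc(F)cc([C:7](=[CH2:6])[B:1]2OCCO2)c1`, the bonds C7-B1 and C6-H1 have to be made and the bond B1-H1 has to be broken. As drawn, from left to right, this step is a hydroboration of an alkyne by a free monomeric borane, boron and hydrogen adding to one side over four centres. The alkyne `[CH:6]#[C:7]c1cc(F)cc(F)c1` is a benzene ring that carries three substituents: two fluorine atoms and the ethynyl group. Each fluorine stands meta to the ethynyl group, and a ring carbon with its hydrogen lies between each fluorine and the carbon that carries that group. Of the two alkyne carbons, C7 is the inner one, bonded to the benzene ring, and C6 is the terminal one, which bears one hydrogen. The borane `[BH:1]1OCCO1` is a five-membered ring of boron, two oxygen atoms and two methylene carbons, with each oxygen bonded to B1 and the two carbons bonded to each other. B1 has three neighbours: the two oxygen atoms and H1. Neither molecule carries a formal charge as drawn. In the product `[CH2:6]=[C:7]([B:1]1OCCO1)c1cc(F)cc(F)c1`, C7 bears B1 beside the benzene ring, and C6 bears the former H1 beside its original hydrogen, as a methylene end. C7-C6, drawn as a triple bond in the alkyne, is drawn as a double bond there. B1 now has C7 in the place of H1 as its third neighbour. Both barriers start from the separated molecules; B3LYP-D3(BJ)/def2-SVP is the level of geometries, harmonic frequencies and energies alike; the gases are ideal, 1 atm each, 298.15 K; in this class two molecules meet at the saddle point. Three terms lead from the electronic barrier to the free energy of activation: zero-point energy, thermal enthalpy, and minus the temperature times the entropy, each as a change. For this step the calculation gives 30.7 kcal/mol in electronic energy and 42.6 kcal/mol in free energy: its correction is +11.9 kcal/mol. By itself the entropy term is +12.3 kcal/mol: two molecules that moved freely are one unit at the saddle point, and that motion is now vibration. With 126 of the class's steps counted the median correction is +12.8 kcal/mol; four in five range from +11.2 kcal/mol to +14.2 kcal/mol; the step told here lies inside that range. Once 12.8 kcal/mol was added, the electronic barrier came within the margin, 1.6 kcal/mol, of the barrier in free energy in at least four of five counted steps; estimate a further step likewise. For this step the sum is 43.5 kcal/mol, the computed barrier 42.6 kcal/mol: a gap of 0.9 kcal/mol, inside the margin.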